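Start with the groups, as drawn: the reactant `C[C:9](=[O:4])/[C:3](C)=[C:7](\C)O` carries one methyl group each on C3, C7 and C9, a hydroxyl group on C7, and the carbonyl oxygen O4 on C9, and the product is `C[C:9]12[O:4][C:3]1(C)[C:7]2(C)O`. Sorted by what happens to the bonds, this step stands with steps that start from one molecule, from a public data set, recomputed alike, in which likewise a carbon-carbon bond forms, a carbon-oxygen bond forms, a carbon-carbon double bond becomes a single bond and a carbon-oxygen double bond becomes a single bond. For the class it counts which bonds change and which of them share an atom, nothing else in the molecule; no member has more than 9 non-hydrogen atoms. The reactant is an enol with a ketone attached: C3 and C7 are the two ends of the carbon-carbon double bond, and C9, the ketone carbon, is bonded to C3. The four reacting atoms lie in a chain as drawn: O4, C9, C3, C7. C7-C9 forms between the enol carbon that holds the hydroxyl group and the ketone carbon. C3-O4 forms between the other enol carbon and the ketone oxygen. C7-C3 drops to a single bond and C9-O4 drops to a single bond. At the saddle point the reacting atoms form a ring of four atoms. The product is a bicycle of two three-membered rings, one of C3, O4 and C9, the other of C3, C7 and C9, with C3 and C9 common to both. O4 now bridges C3 and C9 as an ether oxygen, C3 and C9 each bear a methyl group and three ring bonds, and C7 bears its methyl and hydroxyl groups and two ring bonds. Gas phase, electronic energies, barriers from the minimum at the reactant end of the path; the geometries come from B3LYP-D3(BJ)/def2-SVP. 99.3 kcal/mol at B3LYP-D3(BJ)/def2-SVP, 98.1 kcal/mol at ωB97M-V/def2-TZVP: this step's barrier moves by -1.2 kcal/mol between the two. For that change the class's median is -2.7 kcal/mol over 118 steps computed alike; eight of ten lie between -4.7 kcal/mol and -1.2 kcal/mol; this step lies at the upper edge of that span. For a next step of this class computed alike, add the class's median to its barrier at B3LYP-D3(BJ)/def2-SVP and allow 2.0 kcal/mol either way for the barrier at ωB97M-V/def2-TZVP: in the class itself that held for eight of ten or more of the steps. On this step itself the barrier at B3LYP-D3(BJ)/def2-SVP lies 1.2 kcal/mol from the one at ωB97M-V/def2-TZVP; the median added brings it to 96.6 kcal/mol, 1.5 kcal/mol away: within the allowance; for this one step adding the median widens the miss. The 118 steps counted include this step.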